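`COB(OC)[C@H]1[C@H](C)[C@@:7]2(C)[N:9]=[N:5][C@@H:4]1[N:3]=[N:2]2`

Let us start with the bonds that have to go: C7-N2 and N3-C4 break, and you can read both off the reaction as drawn, `COB(OC)[C@H]1[C@H](C)[C@@:7]2(C)[N:9]=[N:5][C@@H:4]1[N:3]=[N:2]2>>COB(OC)[C@H]1[C@H](C)[C:7](C)=[N:9][N:5]=[CH:4]1.[N:3]#[N:2]`. What becomes of the atoms they release? N2 and N3 leave the bicyclic frame as dinitrogen, `N#N`, and N2-N3 rises to a triple bond. And what stays behind? Follow the six-membered ring of `COB(OC)[C@@H]1[CH:4]=[N:5][N:9]=[C:7](C)[C@H]1C`: C7-N9 rises to a double bond, C4-N5 rises to a double bond, and N5-N9 drops to a single bond. As drawn, from left to right, this step is a retro-Diels-Alder loss of dinitrogen from the bicyclic adduct of an azine and an alkene.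

Now, how high is the barrier of this step? And when you quote it, which number do you mean: which kind of energy, and counted from where? Those are our two questions for today. To fix the ground, the level is ωB97M-V/def2-TZVP//B3LYP-D3(BJ)/def2-SVP in the gas phase and the energies are given in electronic energy, unless something else is named; a barrier is counted from the reactant at its lowest located minimum. The calculation finds a barrier of 13.0 kcal/mol in electronic energy above the reactant at its lowest located minimum at ωB97M-V/def2-TZVP//B3LYP-D3(BJ)/def2-SVP in the gas phase.

Walk through the kinds of energy, one rung at a time. Zero-point energy comes in on the next rung, and the computed value there is a barrier of 11.0 kcal/mol in electronic energy with zero-point energy above the reactant at its lowest located minimum at ωB97M-V/def2-TZVP//B3LYP-D3(BJ)/def2-SVP in the gas phase. What about enthalpy? The enthalpy of activation is the difference in enthalpy between the transition state and the reactant. For this saddle point you get a barrier of 11.3 kcal/mol in enthalpy above the reactant at its lowest located minimum at ωB97M-V/def2-TZVP//B3LYP-D3(BJ)/def2-SVP in the gas phase. Free energy is the next rung, and there you meet a barrier of 10.1 kcal/mol in free energy (harmonic, 1 atm) above the reactant at its lowest located minimum at ωB97M-V/def2-TZVP//B3LYP-D3(BJ)/def2-SVP in the gas phase. How do the low modes enter? Their treatment brings you to a barrier of 10.5 kcal/mol in free energy (low modes after Grimme, 1 atm) above the reactant at its lowest located minimum at ωB97M-V/def2-TZVP//B3LYP-D3(BJ)/def2-SVP in the gas phase. And the standard state? Change it and you have a barrier of 10.1 kcal/mol in free energy (harmonic, 1 M) above the reactant at its lowest located minimum at ωB97M-V/def2-TZVP//B3LYP-D3(BJ)/def2-SVP in the gas phase, alongside a barrier of 10.5 kcal/mol in free energy (low modes after Grimme, 1 M) above the reactant at its lowest located minimum at ωB97M-V/def2-TZVP//B3LYP-D3(BJ)/def2-SVP in the gas phase.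

Now the second question: from where do you count? This step has one reactant molecule, so there is no pair of partners to deal with. The minimum at the reactant end of the path is a starting point of its own, and from it you count a barrier of 13.0 kcal/mol in electronic energy above the minimum at the reactant end of the path at ωB97M-V/def2-TZVP//B3LYP-D3(BJ)/def2-SVP in the gas phase.

Where does the step lead? The step shows a reaction energy of -34.8 kcal/mol in electronic energy between the minima at the two ends of the path at B3LYP-D3(BJ)/def2-SVP in the gas phase. It shows a reaction energy of -37.1 kcal/mol in electronic energy between the minima at the two ends of the path at ωB97M-V/def2-TZVP//B3LYP-D3(BJ)/def2-SVP in the gas phase.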